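On seeing the two structures, the forecaster thought of two reacting ends with very different characters. The step as drawn runs `Cl[C:9]([CH:3]=[C:6]=[O:5])=[O:2].CC(C)[CH:4]=[O:10]>>CC(C)[C@H:4]1[O:2][C:9](Cl)=[CH:3][C:6](=[O:5])[O:10]1`. As drawn, from left to right, this step is a [4+2] cycloaddition of an alpha-oxoketene with a carbonyl compound to a 1,3-dioxin-4-one. Partner A is `[O:5]=[C:6]=[CH:3][C:9](=[O:2])Cl`, which bears O2, C3, O5, C6 and C9, and partner B is `CC(C)[CH:4]=[O:10]`, which bears C4 and O10.

The drawings can be read directly. In partner A, C9 bears the chlorine and O2 and is joined through C3 to C6, which carries O5. In partner B, the carbonyl carbon C4 bears an isopropyl group and is double-bonded to O10. Two bonds form, O2-C4 and C6-O10. The product as drawn holds a six-membered ring. As drawn, C9-C3 rises to a double bond, and O2-C9, C3-C6 and C4-O10 each drop to a single bond.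

The forecaster reasoned that C6 would be strongly electrophilic between O5 and the acyl chloride group. It reasoned that O10 would be the nucleophilic end of partner B. The isopropyl group on C4 should slightly raise that donating ability. The forecaster judged O2 a weak nucleophile and C4 only modestly electrophilic. The forecaster concluded that C6-O10 should be well along at the transition state, and that O2-C4 should stay the longer contact. On the height of the barrier, the forecaster reasoned that acyl ketenes should be reactive cumulenes. The chlorine on C9 should lower the accepting orbital of the oxa-diene and help the attack of O10. Distorting the ketene and bringing two closed-shell molecules together should cost energy, and the poor nucleophilicity of O2 should count against the reaction as well. The forecaster inferred one figure for the barrier from this balance. The forecaster also reasoned that turning two pi bonds into two sigma bonds and removing a strained cumulene would make the step strongly exothermic, and that the transition state should therefore lie early on the path.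

The calculation takes these questions in turn, beginning with geometry. It locates a saddle point with a single imaginary frequency of 145i cm-1. The optimised structure has C6-O10 at 1.85 Å at the transition state. The forecast of 1.80 Å for C6-O10 is 0.05 Å shorter than the calculated value and counts as a hit. The other new bond stands at O2-C4 at 2.25 Å. The forecast of 2.40 Å for O2-C4 is 0.15 Å longer than the calculated value and counts as a hit. The finished ring has C6-O10 at 1.38 Å at the product end of the path and O2-C4 at 1.44 Å.

Distances alone leave open how much bonding exists at the saddle point. The charges are IAO charges and the bond orders are of Wiberg's kind, in the IAO basis, at B3LYP-D3(BJ)/def2-SVP. The bond order of C6-O10 at the transition state, 0.37, is larger than that of O2-C4, 0.13. The framework of partner A carries a C9-C3 bond order of 1.25 at the transition state, a C3-C6 bond order of 1.39 and an O2-C9 bond order of 1.67. The carbonyl group of partner B has a C4-O10 bond order of 1.66.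

How far have the two new bonds come? C6-O10 has covered 38% of the way to its product bond order, and O2-C4 has covered 14% of the way to its product bond order. On average the two forming bonds stand at 26% of their change in bond order. Their balance comes to a synchronicity of 0.55 at the transition state. Of the stretching of the two forming bonds in the imaginary mode, C6-O10 makes up 67%. The blind forecast that the transition state would be early holds: the transition state is early.

The electron count across the pair is the next matter. On this point, partner B has given up 0.20 e of charge at the transition state, and partner A has taken up 0.20 e of charge at the transition state. Among the frontier orbitals of the two molecules stand the HOMO of partner B at -6.9 eV at B3LYP-D3(BJ)/def2-SVP and the LUMO of partner A at -2.4 eV at B3LYP-D3(BJ)/def2-SVP. The gap from the HOMO of partner B to the LUMO of partner A at B3LYP-D3(BJ)/def2-SVP, 4.5 eV, is smaller than the gap from the HOMO of partner A to the LUMO of partner B at B3LYP-D3(BJ)/def2-SVP, 7.2 eV.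

Only now does the question of height arrive. Unless something else is named, an energy here is an electronic energy at ωB97M-V/def2-TZVP on geometries from B3LYP-D3(BJ)/def2-SVP in the gas phase, and a barrier is counted from the separated molecules. The step as a whole comes out with a reaction energy of -23.5 kcal/mol in electronic energy between the separate, relaxed molecules of the two sides at ωB97M-V/def2-TZVP//B3LYP-D3(BJ)/def2-SVP in the gas phase. The climb to the saddle point is a barrier of 3.0 kcal/mol in electronic energy above the separated molecules at ωB97M-V/def2-TZVP//B3LYP-D3(BJ)/def2-SVP in the gas phase. The blind forecast of 13.0 kcal/mol for the barrier in electronic energy above the separated molecules at ωB97M-V/def2-TZVP//B3LYP-D3(BJ)/def2-SVP in the gas phase lies 10.0 kcal/mol over the calculated value.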